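I start with what sits on the reacting atoms of `C[C:4](=[CH2:9])[O:3][CH2:6]/[CH:8]=[CH:5]/Cl`. C4 carries a methyl group and is doubly bonded to the methylene C9. O3 links C4 to the methylene C6. C6 is bonded to C8, and C8 is doubly bonded to C5, which bears the chlorine. The product is `C[C:4]([CH2:9][C@H:5](Cl)[CH:8]=[CH2:6])=[O:3]`. C9-C5 forms. O3-C6 breaks. C4-O3 rises to a double bond and C6-C8 rises to a double bond. C9-C4 drops to a single bond and C8-C5 drops to a single bond. The chlorine ends on a carbon with four different neighbours. At the transition state the reacting atoms form a ring of six atoms, a boat.

How would the energies look from the structures alone? The forecaster reasoned that a carbonyl double bond replacing a carbon-carbon double bond should pay well. It reasoned that the new carbon-carbon single bond should be worth more than the carbon-oxygen single bond given up. The chlorine was expected to trim this gain a little, and the methyl group was expected to help the ketone. The forecaster therefore expected a strongly downhill step. For the barrier, the forecaster reasoned that a boat should cost extra over a chair, from eclipsing and from poorer overlap. It thought that the chlorine on the attacking carbon should add somewhat to the climb.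

Now I need energies, and a convention for them: energies are given in electronic energy at ωB97M-V/def2-TZVP//B3LYP-D3(BJ)/def2-SVP in the gas phase, unless something else is named, and a barrier is counted from the reactant at its lowest located minimum. I take the reaction energy as my opening entry: the blind forecast of -20.0 kcal/mol for the reaction energy in electronic energy between the separate, relaxed molecules of the two sides at ωB97M-V/def2-TZVP//B3LYP-D3(BJ)/def2-SVP in the gas phase came out 0.1 kcal/mol too high, which counts as a hit. Next, the saddle point, where the calculation finds a barrier of 36.9 kcal/mol in electronic energy above the reactant at its lowest located minimum at ωB97M-V/def2-TZVP//B3LYP-D3(BJ)/def2-SVP in the gas phase. The blind forecast of 33.0 kcal/mol for the barrier in electronic energy above the reactant at its lowest located minimum at ωB97M-V/def2-TZVP//B3LYP-D3(BJ)/def2-SVP in the gas phase came out 3.9 kcal/mol too low.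

From where do I count? Starting at the other zero, I get a barrier of 35.6 kcal/mol in electronic energy above the minimum at the reactant end of the path at ωB97M-V/def2-TZVP//B3LYP-D3(BJ)/def2-SVP in the gas phase.

I keep the geometries and change the level: with the saddle point and the minima on both sides kept as optimised at B3LYP-D3(BJ)/def2-SVP, the barrier in electronic energy above the reactant at its lowest located minimum in the gas phase comes to 30.7 kcal/mol at B3LYP-D3(BJ)/def2-SVP, 35.6 kcal/mol at ωB97X-D/6-311+G(d,p), 38.3 kcal/mol at ωB97X-D/def2-SVP, 37.0 kcal/mol at ωB97X-D/def2-TZVP and 36.9 kcal/mol at ωB97M-V/def2-TZVP. One shift I write out: set against B3LYP-D3(BJ)/def2-SVP, ωB97X-D/def2-TZVP//B3LYP-D3(BJ)/def2-SVP raises the barrier, counted from the reactant at its lowest located minimum, by 6.3 kcal/mol, both in electronic energy in the gas phase.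

The medium comes as my closing check. For acetonitrile, going from the gas phase to the SMD (solvation model based on density) continuum model of acetonitrile at B3LYP-D3(BJ)/def2-SVP, in electronic energy, lowers the barrier, counted from the reactant at its lowest located minimum, by 1.2 kcal/mol. For toluene, going from the gas phase to the SMD (solvation model based on density) continuum model of toluene at B3LYP-D3(BJ)/def2-SVP, in electronic energy, moves the barrier, counted from the reactant at its lowest located minimum, by 0.7 kcal/mol, which counts as about the same.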